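`CC(C)(C)[C@@H:5](C)[C:6](=O)[CH:7]=[N+:2]=[N-:4]`

Which bonds have to be made and broken between C5, C6, C7 and N2 in `CC(C)(C)[C@@H:5](C)[C:6](=O)[CH:7]=[N+:2]=[N-:4]>>CC(C)(C)[C@@H:5](C)[CH:7]=[C:6]=O.[N:2]#[N:4]`?

The step drawn here, read from left to right, is a Wolff rearrangement.

What is the molecule on the left? It is a diazo ketone, `C[C@@H:5]([C:6](=O)[CH:7]=[N+:2]=[N-:4])C(C)(C)C`. C6 is its carbonyl carbon, doubly bonded to oxygen and singly bonded to C5 and to C7. C7 carries one hydrogen and the diazo group, in which N2 bears the positive formal charge and N4 the negative one.

What stands on the right? There are two molecules: the ketene `C[C@@H](C=C=O)C(C)(C)C` and dinitrogen `N#N`.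

Which bonds are new and which are gone? C5-C7 forms, while C5-C6 and C7-N2 break. C5 leaves C6 and is bound to C7 on the product side. C6-C7 rises to a double bond in the ketene. N2-N4, drawn double on the left, is drawn triple in dinitrogen.

What sits at the reacting atoms? C5 is a stereocentre carrying a hydrogen, a methyl group and a tert-butyl group. In the ketene, C7 bears its hydrogen and C5, and C6 bears only the oxygen and C7.

Both levels are run on one set of geometries, from B3LYP-D3(BJ)/def2-SVP; by reaction energy is meant the difference between the separate, relaxed molecules of the two sides; the comparison is of electronic energies in the gas phase. This step's reaction energy reads -31.5 kcal/mol at M06-2X/def2-TZVP and -32.8 kcal/mol at ωB97M-V/def2-TZVP; the shift is -1.3 kcal/mol. Among the 110 steps counted for this class, the shift has its median at -1.4 kcal/mol; -1.6 kcal/mol to -1.2 kcal/mol holds eight of ten; this step, one of those counted, lies inside that span. For a further step in this class, the class's rule gives its reaction energy at ωB97M-V/def2-TZVP as the one at M06-2X/def2-TZVP less 1.4 kcal/mol, allowing 0.2 kcal/mol, that span's farthest reach from its median; that margin is on the change of level alone. For this step the rule yields -31.5 kcal/mol less 1.4 kcal/mol, that is -32.9 kcal/mol; the calculation at ωB97M-V/def2-TZVP has -32.8 kcal/mol, 0.1 kcal/mol away, inside the margin.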